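In `c1cc([C:3](c2ccoc2)=[O+:9][O-:5])co1.C[NH:2]C>>C[N:2](C)[C:3](c1ccoc1)(c1ccoc1)[O:9][OH:5]` the bonds that have to be made are C3-N2 and O5-H2, and the bond that has to break is N2-H2. The step drawn here, read from left to right, is an addition of an N-H bond across a carbonyl oxide. The carbonyl oxide on the left, `[O-:5][O+:9]=[C:3](c1ccoc1)c1ccoc1`, has C3 as its central carbon. C3 carries two furan rings, each five-membered with one ring oxygen, and each joined to C3 through a ring carbon that has no bond to that oxygen. The remaining neighbour of C3 is O9, drawn with a double bond to C3 and a formal positive charge. O9 in turn carries the terminal oxygen O5, drawn with a formal negative charge. The partner, `C[NH:2]C`, is dimethylamine: N2 bears two methyl groups and H2, and the molecule is neutral as drawn. On the right stands one molecule, `C[N:2](C)[C:3]([O:9][OH:5])(c1ccoc1)c1ccoc1`, drawn with no formal charges. In it N2 bears the two methyl groups and C3. H2 passes from N2 to O5, and O9 and O5 with H2 make up a hydroperoxide group on C3. C3-O9 drops to a single bond, and the formal charges on O9 and O5 are gone. On the product side C3 has four neighbours: N2, O9 and one ring carbon of each furan ring. The energies are electronic, in the gas phase; reaction energies are differences between the separate, relaxed molecules of the two sides; the two levels differ in how the energy is computed, not in the structures: the geometries are those of B3LYP-D3(BJ)/def2-SVP. This step's reaction energy reads -32.0 kcal/mol at B3LYP-D3(BJ)/def2-SVP and -24.3 kcal/mol at B3LYP-D3(BJ)/def2-TZVP: a shift of +7.7 kcal/mol. In this class, with 41 steps counted, the shift has a median of +8.1 kcal/mol, eight of ten from +7.1 kcal/mol to +9.2 kcal/mol; among those counted, this step lies inside that span. Given a further step of the class, the estimate of the reaction energy at B3LYP-D3(BJ)/def2-TZVP is the value at B3LYP-D3(BJ)/def2-SVP plus 8.1 kcal/mol, usually to within 1.1 kcal/mol, that span's farthest reach from its median; the margin is on the shift between the two levels alone, not on how accurate either level is. Worked on this step, -32.0 kcal/mol plus 8.1 kcal/mol makes -23.9 kcal/mol; the value computed at B3LYP-D3(BJ)/def2-TZVP is -24.3 kcal/mol; the difference, 0.4 kcal/mol, is inside the margin; without the median shift the two values lie 7.7 kcal/mol apart.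

How often such an estimate holds was counted on some computed cases of the class; for further cases it may hold less often.

This step's reaction energy is better taken from ωB97M-V/def2-TZVP, which on the same geometries gives -35.9 kcal/mol.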